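`C[CH2:5][CH:7](N)[NH:8][N:6]=[CH2:4]`

Six atoms make up the ring in which the bonds change at the saddle point: C4, N6, N8, C7, C5 and the hydrogen H5 that passes between the two carbon ends. The starting molecule is `C[CH2:5][CH:7](N)[NH:8][N:6]=[CH2:4]`. In it the methylene carbon C4 is doubly bonded to N6, N6 is singly bonded to N8, and N8 is attached to C7, the carbon that also bears the amino group. C7 in turn is joined to C5, which carries H5 and a methyl group. Read around this chain, the drawn structures fix what has to happen. The bond C4-H5 forms, while H5-C5 breaks and N8-C7 breaks, so the molecule parts into two fragments. C7-C5 rises to a double bond, N6-N8 rises to a double bond, and C4-N6 drops to a single bond. The fragments are `[H]/N=N/C`, which holds the nitrogen-nitrogen double bond and the new methyl group, and `C/C=C\N`, which keeps the amino group on its alkene carbon.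

The saddle point and the minima on both sides of it were optimised at B3LYP-D3(BJ)/def2-SVP; the two other levels considered here are single points on those geometries. Two questions are then open. How high is the barrier of this fragmentation, and by how much does the number move when the level is changed? On the convention, barriers are counted from the minimum at the reactant end of the path; unless something else is named they are given in electronic energy, in the gas phase, at B3LYP-D3(BJ)/def2-SVP.

The shifts come before the barriers themselves. Set against B3LYP-D3(BJ)/def2-SVP, M06-2X/def2-TZVP//B3LYP-D3(BJ)/def2-SVP raises the barrier, counted from the minimum at the reactant end of the path, by 4.5 kcal/mol, both in electronic energy in the gas phase. For the second of the single-point levels, set against B3LYP-D3(BJ)/def2-SVP, ωB97M-V/def2-TZVP//B3LYP-D3(BJ)/def2-SVP raises the barrier, counted from the minimum at the reactant end of the path, by 4.4 kcal/mol, both in electronic energy in the gas phase.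

With the shifts in hand, the absolute values can be set out in the same order of levels. According to the calculation, the barrier in electronic energy above the minimum at the reactant end of the path in the gas phase, always with the saddle point and the minima on both sides as optimised at B3LYP-D3(BJ)/def2-SVP, comes to 49.1 kcal/mol at B3LYP-D3(BJ)/def2-SVP, 53.5 kcal/mol at M06-2X/def2-TZVP and 53.4 kcal/mol at ωB97M-V/def2-TZVP.

What remains is the reaction energy, taken through the levels in the same order. The calculation gives a reaction energy in electronic energy between the minima at the two ends of the path at B3LYP-D3(BJ)/def2-SVP in the gas phase that comes to 18.9 kcal/mol. Next it yields a reaction energy in electronic energy between the minima at the two ends of the path at M06-2X/def2-TZVP//B3LYP-D3(BJ)/def2-SVP in the gas phase that comes to 17.2 kcal/mol. Then the calculation gives a reaction energy in electronic energy between the minima at the two ends of the path at ωB97M-V/def2-TZVP//B3LYP-D3(BJ)/def2-SVP in the gas phase that comes to 16.6 kcal/mol.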